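I begin where the forecaster began, at the structures. The step as drawn is `FC(F)(F)c1cccc([CH2:7][OH:1])c1.C1CC1[CH:6]=[O:9]>>FC(F)(F)c1cccc([CH:7]=[O:1])c1.C1CC1[CH2:6][OH:9]`.

As drawn, from left to right, this step is an uncatalysed transfer of two hydrogens from an alcohol to a carbonyl group.

Partner A is `[OH:1][CH2:7]c1cccc(C(F)(F)F)c1`, which bears O1, H1, H7 and C7, and partner B is `[O:9]=[CH:6]C1CC1`, which bears C6 and O9.

I read the drawing and commit to it. C7 is bonded to a benzene ring, and the trifluoromethyl group stands meta to it. C7 also holds O1 and H7, and O1 holds H1. C6 is double-bonded to O9 and bonded to a three-membered carbon ring. Two bonds must form, H7-C6 and H1-O9. Two must break, H7-C7 and O1-H1. C7-O1 rises to a double bond. C6-O9 drops to a single bond.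

Now the forecaster's line of thought, told before I touch a number. The forecaster reasoned that the hydride part of the transfer would dominate the barrier. The forecaster thought that the benzene ring would help H7 leave C7. It reasoned that the trifluoromethyl group would partly cancel that help. The forecaster judged that C6 should still be a good acceptor. The forecaster argued that no acid, base or metal would be there to polarize the carbonyl. It concluded that this absence would weigh on the barrier. The forecaster expected the two sides to lie close in energy. It reasoned that H7 should then sit roughly midway between C7 and C6. It expected H7 to stand slightly closer to C7, with both distances stretched. The forecaster concluded that the transition state would be central.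

Now the calculation, and I start with the motion at the saddle point. The optimised structure has a single imaginary frequency of 1513i cm-1.

I go to C7 and H7 next. The path starts with an H7-C7 distance of 1.11 Å at the reactant end of the path and reaches an H7-C7 distance of 1.34 Å at the transition state. The forecast of 1.34 Å for H7-C7 proved exactly right, which counts as a hit.

I move across to C6. The product end of the path has an H7-C6 distance of 1.11 Å at the product end of the path, and the saddle point has an H7-C6 distance of 1.35 Å at the transition state. The forecast of 1.40 Å for H7-C6 proved 0.05 Å too long, which counts as a hit.

The other hydrogen is next. The saddle point places H1 with an O1-H1 distance of 1.21 Å and an H1-O9 distance of 1.18 Å.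

Now the bonds themselves. By bond order is meant the Wiberg bond order in the IAO basis, at B3LYP-D3(BJ)/def2-SVP. The saddle point carries an H7-C6 bond order of 0.45 at the transition state and an H1-O9 bond order of 0.46. The four forming and breaking bonds have made 50% of their change in bond order on average. The same structure has a synchronicity of 0.99 at the transition state. The blind forecast that the transition state would be central holds: the saddle point is central.

I take up the energy now. Here the level is ωB97M-V/def2-TZVP//B3LYP-D3(BJ)/def2-SVP in the gas phase, energies are told in electronic energy and a barrier is measured from the separated molecules, save where something else is named. I compare the two sides of the step, and the calculation gives a 0.4 kcal/mol reaction energy in electronic energy between the separate, relaxed molecules of the two sides at ωB97M-V/def2-TZVP//B3LYP-D3(BJ)/def2-SVP in the gas phase.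

What does the climb consist of? I split it into the cost for each partner and the interaction between them. The 50.1 kcal/mol of electronic energy to distort partner A, the 15.9 kcal/mol of electronic energy to distort partner B and the electronic interaction energy of -47.4 kcal/mol between them add up to the barrier of 18.6 kcal/mol in electronic energy above the separated molecules at B3LYP-D3(BJ)/def2-SVP in the gas phase.

I place the frontier orbitals next. The gap from the HOMO of partner A to the LUMO of partner B at B3LYP-D3(BJ)/def2-SVP, 6.6 eV, is larger than the gap from the HOMO of partner B to the LUMO of partner A at B3LYP-D3(BJ)/def2-SVP, 5.9 eV.

The medium is the next question. The barrier, counted from the separated molecules, rises by 1.3 kcal/mol on the way from the gas phase into the SMD (solvation model based on density) continuum model of toluene, at B3LYP-D3(BJ)/def2-SVP, in electronic energy. The barrier, counted from the separated molecules, rises by 1.5 kcal/mol on the way from the gas phase into the SMD (solvation model based on density) continuum model of acetonitrile, at B3LYP-D3(BJ)/def2-SVP, in electronic energy.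

I end with the height of the barrier, method by method. On the geometries optimised at B3LYP-D3(BJ)/def2-SVP, the saddle point's and those of the minima on both sides, the barrier in electronic energy above the separated molecules in the gas phase comes to 18.6 kcal/mol at B3LYP-D3(BJ)/def2-SVP, 28.9 kcal/mol at B3LYP/6-31G(d), 21.5 kcal/mol at B3LYP-D3(BJ)/6-31G(d), 26.0 kcal/mol at M06-2X/6-31G(d) and 27.8 kcal/mol at ωB97M-V/def2-TZVP. The blind forecast of 35.0 kcal/mol for the barrier in electronic energy above the separated molecules at ωB97M-V/def2-TZVP//B3LYP-D3(BJ)/def2-SVP in the gas phase proved 7.2 kcal/mol too high.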